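`CC(C)(C)[O-:4].C[CH2:3][S+:1](C)C`

Two bonds to settle. I have to form O4-C3 and break C3-S1 in `CC(C)(C)[O-:4].C[CH2:3][S+:1](C)C>>CC(C)(C)[O:4][CH2:3]C.C[S:1]C`. As drawn, from left to right, this step is a bimolecular nucleophilic substitution at an onium salt by an anion.

Now the structures, atom by atom. In `CC(C)(C)[O-:4]` the oxygen O4 carries the negative charge. O4 is bonded to one carbon, and that carbon holds three methyl groups. In `C[CH2:3][S+:1](C)C` the sulfur S1 carries the positive charge. S1 holds three carbons: two methyl carbons and C3. C3 is the methylene carbon of an ethyl group. It is bonded to S1, to one methyl carbon and to two hydrogens. C3 is the one atom in both changing bonds, so C3 is the atom I track. It starts on S1 and has to end on O4.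

On the right I read `CC(C)(C)[O:4][CH2:3]C`, where O4 is bonded to C3 and the ethyl group is now bonded to oxygen. Beside it stands `C[S:1]C`, where S1 is neutral and keeps its two methyl groups. The negative charge on O4 and the positive charge on S1 are both gone on the right. Two species go in and two come out. One bond forms and one bond breaks. The two ends are clear. Now the path.

I want energies next, so I fix what they mean. Here the level is B3LYP-D3(BJ)/ma-def2-SVP (with p functions on hydrogen) in a conductor-like polarizable continuum model of acetonitrile, energies are told in electronic energy and a barrier is measured from the complex of the two partners, save where something else is named; the geometries were optimised in that medium too. For the bonds, by bond order is meant the Wiberg bond order in the IAO basis.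

Now I look at O4-C3 and C3-S1. The point at 25% of the stretch of the path in which the bonds change has an electronic energy at B3LYP-D3(BJ)/ma-def2-SVP (with p functions on hydrogen) in a conductor-like polarizable continuum model of acetonitrile of 15.0 kcal/mol above the complex of the two partners, with 2.32 Å for O4-C3 (bond order 0.20), 2.14 Å for C3-S1 (0.66).

Where does the transition state lie? The transition state lies at 33% of the stretch of the path in which the bonds change.

How high is it? In the calculation the climb comes out as a 15.6 kcal/mol barrier in electronic energy above the complex of the two partners at B3LYP-D3(BJ)/ma-def2-SVP (with p functions on hydrogen) in a conductor-like polarizable continuum model of acetonitrile, with a 20.7 kcal/mol barrier in electronic energy above the complex of the two partners at ωB97M-V/def2-TZVP//B3LYP-D3(BJ)/ma-def2-SVP (with p functions on hydrogen) in a conductor-like polarizable continuum model of acetonitrile beside it.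

How far have the two bonds gone at that transition state, counted in bond order? The two forming and breaking bonds have made 34% of their change in bond order at the transition state, on average: by that measure (under 40% early, over 60% late) it is early; where it lies on the way, in per cent of the stretch, is another measure. Along the path the bonds change in one stage.

Past the summit I look at O4, C3 and S1 again. The point at 77% of the stretch of the path in which the bonds change has an electronic energy at B3LYP-D3(BJ)/ma-def2-SVP (with p functions on hydrogen) in a conductor-like polarizable continuum model of acetonitrile of 3.5 kcal/mol below the complex of the two partners, with 1.79 Å for O4-C3 (bond order 0.74), 2.64 Å for C3-S1 (0.10).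

From the point at 77% of that stretch the energy has 33.8 kcal/mol yet to fall to the minimum at the product end of the path. The calculation gives a reaction energy of -37.3 kcal/mol in electronic energy between the minima at the two ends of the path at B3LYP-D3(BJ)/ma-def2-SVP (with p functions on hydrogen) in a conductor-like polarizable continuum model of acetonitrile.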